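The step is drawn as `Cc1c(C(=O)N(C)Cc2ccc(C(C)(C)C)cc2)s[c:5]([CH2:9]C)[n:7]1.O=C1c2ccccc2C(=O)[N:1]1[O:4]>>Cc1c(C(=O)N(C)Cc2ccc(C(C)(C)C)cc2)s[c:5]([CH:9]C)[n:7]1.O=C1c2ccccc2C(=O)[N:1]1[OH:4]`. What can be read off that drawing before any number is asked for? In the substrate a five-membered ring holds sulfur, N7 and C5, and C5 bears an ethyl group through C9. C9 carries H9 and a methyl group. The far side of the ring bears a methyl group and an amide. In the phthalimide oxyl, O4 is bonded to N1, and N1 lies between two carbonyl groups. On the right of the drawing, the former H9 is bonded to O4, and C9 keeps its methyl group and its bond to C5. The C9-H9 bond breaks and the H9-O4 bond forms.

The drawing shows a hydrogen atom transfer to the phthalimide N-oxyl radical.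

What has to be known next? How weak is the bond at C9, what is the new bond on oxygen worth, and how stretched are both at the transition state? The forecaster had the drawings, the changing bonds, the method and the questions, and no number. The forecaster reasoned that a radical at C9 would be delocalised into the ring in the manner of a benzylic radical. It reasoned that the methyl group on C9 should add a little stabilisation and leave the carbon-hydrogen bond weak. The forecaster expected a strong oxygen-hydrogen bond, since the two carbonyl groups should destabilise the oxyl radical. The forecaster judged the oxygen-hydrogen bond to be close in strength to the carbon-hydrogen bond. It expected the transfer of hydrogen between heavy atoms to cost some reorganisation. The forecaster assumed that dispersion and stacking would hold the partners together and lower the reference energy. The forecaster pictured a transition state near the centre with both partial bonds stretched. It expected the oxygen-hydrogen distance to be the shorter of the two, since it reasoned that oxygen has the smaller radius.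

Before any energy can mean anything, its terms must be fixed: barriers are counted from the partners' complex, in gas-phase electronic energy. The source of both geometries and energies is a neural network potential, OrbMol v2. The potential was fitted to ωB97M-V/def2-TZVPD. The electronic energies were corrected by a small network trained on related steps at the potential's target DFT level.

How high, then, is the step? This step has a barrier that comes to 21.0 kcal/mol. The blind forecast of 12.0 kcal/mol for the barrier turned out 9.0 kcal/mol too low. The barrier is counted from a single arrangement and conformer of the partners, and a lower one may exist.

What of the balance between the two sides? The step shows a reaction energy of -0.1 kcal/mol from one end of the path to the other, where the products stay together as one complex.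

Is the change confined to the two drawn bonds? A sceptic checks the neighbours of the reacting atoms. The bond from C9 to the ring has a C9-C5 length of 1.50 Å at the reactant end, then C9-C5 at 1.45 Å at the saddle point and C9-C5 at 1.37 Å at the path's product end. Within the ring, the computed geometry has C5-N7 measuring 1.30 Å at the path's start, then C5-N7 at 1.32 Å at the saddle point and C5-N7 at 1.35 Å at the path's product end. On the oxyl side stand N1-O4 at 1.25 Å in the path's first minimum, then N1-O4 at 1.31 Å in the transition structure and N1-O4 at 1.36 Å in the path's last minimum.

That leaves the two drawn bonds. What does the breaking bond look like? The computed structures have C9-H9 measuring 1.09 Å in the path's first minimum, then C9-H9 at 1.31 Å in the transition state. The forecast of 1.30 Å for C9-H9 was 0.01 Å too short.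

And the partner bond on oxygen? Here the optimised geometry pairs H9-O4 at 0.99 Å at the product end with an H9-O4 separation of 1.25 Å at the transition state. The guess of 1.21 Å for H9-O4 was 0.04 Å too short. Zero-point energy is left out of the electronic energies, and a hydrogen moves in this step. The drawing leaves out a hydrogen bond from the former H9 to N7, present at the end.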